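We start from two bonds: in `C[C:6]([CH3:8])=[CH:7][C-:9](C)[N+:4]#[C:5]C1OCCO1>>C[C:6](=[CH2:8])/[CH:7]=[C:9](C)\[N:4]=[CH:5]\C1OCCO1`, H8-C8 has to break and H8-C5 has to form. As drawn, from left to right, this step is a [1,6] shift of hydrogen from a methyl group, cis to the dipole on the far carbon of the vinyl group, to the nitrile carbon of a C-vinyl nitrile ylide, giving a 2-azatriene.

Let us take the left side slowly. C6 carries two methyl groups, and one of them is C8, the carbon that holds H8. C6 is double-bonded to C7, a carbon with one hydrogen, and C7 is joined to C9. C9 bears a methyl group and the formal negative charge. It is bonded to N4, which has the formal positive charge, and N4 is triple-bonded to C5, the carbon that carries the ring. The ring itself has five atoms, two of them oxygen, and nothing in it changes as drawn. So the chain that links the two carbons at stake runs C8, C6, C7, C9, N4, C5, and H8 has to get from one end of that chain to the other end.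

Now the right side. C8 has become a methylene end, and C5 holds the former H8 along with the ring. C6 keeps its other methyl group and C9 keeps its own. The formal charges are gone.

For the bonds, the bond orders are of Wiberg's kind, in the IAO basis. Reading the two drawings against each other, C8-C6 rises to a double bond, C7-C9 rises to a double bond, C6-C7 drops to a single bond and N4-C5 drops from a triple to a double bond.

That is all the drawings give us. The path comes next, and for its energies, unless the sentence names something else, read every energy as electronic energy at B3LYP-D3(BJ)/def2-SVP in the gas phase and every barrier as measured from the minimum at the reactant end of the path.

Our eyes stay on H8 and on its two carbons, C8 and C5. In the calculation, the point at 26% of the stretch of the path in which the bonds change has an electronic energy at B3LYP-D3(BJ)/def2-SVP in the gas phase of 6.3 kcal/mol above the minimum at the reactant end of the path, with 1.83 Å for H8-C5 (bond order 0.10), 1.13 Å for H8-C8 (0.83).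

Where does the transition state lie? 59% of the stretch of the path in which the bonds change lies before the transition state. How high does it stand? The calculation gives an 11.3 kcal/mol barrier at B3LYP-D3(BJ)/def2-SVP in the gas phase, in electronic energy, above the minimum at the reactant end of the path. Beside it stands a 14.6 kcal/mol barrier at ωB97M-V/def2-TZVP//B3LYP-D3(BJ)/def2-SVP in the gas phase, in electronic energy, above the minimum at the reactant end of the path. How far have the bond changes come there? Judged by how far the bond changes have come at the transition state, 46% on average (under 40% early, over 60% late), the transition state is central; the per cent of the stretch says where it lies on the way, which is another measure. The path runs in one stage.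

Once more we read H8-C5 and H8-C8 on this path: in the calculation, the point at 97% of the stretch of the path in which the bonds change has an electronic energy at B3LYP-D3(BJ)/def2-SVP in the gas phase of 1.3 kcal/mol below the minimum at the reactant end of the path, with 1.10 Å for H8-C5 (bond order 0.86), 2.01 Å for H8-C8 (0.04).

From the point at 97% of that stretch the energy has 16.1 kcal/mol yet to fall to the minimum at the product end of the path. The step has a -17.4 kcal/mol reaction energy at B3LYP-D3(BJ)/def2-SVP in the gas phase, in electronic energy, between the minima at the two ends of the path.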